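The groups around the reacting atoms can be read straight from the drawing: `C[C-:1]([CH:5]=[CH2:2])[N+:3](c1cccc(F)c1)=[CH2:9]>>C[C:1]1=[CH:5][CH2:2][CH2:9][N:3]1c1cccc(F)c1`. C1 carries the methyl group and is bonded to N3 and to C5. C5 and C2 make up a vinyl group, with C2 as its methylene end. N3 carries a phenyl ring with a fluorine in the meta position, and it is double-bonded to C9, a second methylene end. C2 and C9 each carry two hydrogens and nothing else. The formal charges stand side by side: minus on C1, plus on N3.

The step drawn here, read from left to right, is a 1,5-electrocyclisation of a C-vinyl azomethine ylide.

The product holds a five-membered ring made of one nitrogen and four carbons. The new bond is C9-C2, and it is the one bond that forms. As drawn, C5-C2 drops to a single bond, N3-C9 drops to a single bond, and C1-C5 rises to a double bond.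

To put numbers on those changes, bond orders are Wiberg bond orders in the IAO basis and charges are IAO charges, at B3LYP-D3(BJ)/def2-SVP. How close do the two methylene ends come at the top of the path? How far has the new bond come there, and where do the neighbouring bonds stand? Does the charge on either end shift on the way up?

The calculation has a C9-C2 distance of 2.52 Å at the transition state, set beside a C9-C2 distance of 1.54 Å at the product end of the path. The same structure shows a C9-C2 bond order of 0.40 at the transition state, and C9-C2 has covered 26% of the way to its product bond order. Around the ring, the saddle point has a C1-C5 bond order of 1.45, an N3-C9 bond order of 1.28 and a C5-C2 bond order of 1.49.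

Now the charges on the two ends that meet. The calculation places -0.34 e on C9 at the reactant end of the path, then -0.27 e on C9 at the transition state. The other methylene end has -0.36 e on C2 at the reactant end of the path, then -0.34 e on C2 at the transition state.

Where does that put the top of the path? The saddle point is early, and the path runs in one stage.

That leaves the practical questions: how high is the climb, and where does the step finish? For the energies, the level is ωB97M-V/def2-TZVP//B3LYP-D3(BJ)/def2-SVP in the gas phase, the energies are given in electronic energy and a barrier is counted from the reactant at its lowest located minimum, unless something else is named. The climb comes out as a barrier of 9.5 kcal/mol in electronic energy above the reactant at its lowest located minimum at ωB97M-V/def2-TZVP//B3LYP-D3(BJ)/def2-SVP in the gas phase. The step finishes with a -48.4 kcal/mol reaction energy in electronic energy between the reactant and the product, each at its lowest located minimum at ωB97M-V/def2-TZVP//B3LYP-D3(BJ)/def2-SVP in the gas phase.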